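In `[O-:4][N+:2]#[C:3]C1CC1` the carbon C3 carries a cyclopropyl ring on one side and is triply bonded to N2 on the other; N2 holds the formal positive charge and O4 the negative one. In `[CH2:8]=[CH:1]COC` the double bond C8-C1 joins an unsubstituted methylene end, C8, to C1, which bears the methoxymethyl group. The product `COC[C@@H:1]1[CH2:8][C:3](C2CC2)=[N:2][O:4]1` is a ring of five atoms, so the two molecules must join at both ends. C3-C8 forms, O4-C1 forms, C3-N2 drops to a double bond and C8-C1 drops to a single bond. At the saddle point the reacting atoms C1, C8, C3, N2 and O4 form a ring of five. How high does this one saddle point lie, and above what? A convention comes before any number: what follows is electronic energy at ωB97M-V/def2-TZVP on geometries from B3LYP-D3(BJ)/def2-SVP in the gas phase wherever nothing else is named, with each barrier counted from the separated molecules. For the union of the two partners the calculation finds a barrier of 12.4 kcal/mol in electronic energy above the separated molecules at ωB97M-V/def2-TZVP//B3LYP-D3(BJ)/def2-SVP in the gas phase. The starting point of the count is the next thing to vary. Two partners can settle into a complex on the way to the saddle point, and that complex is a zero of its own. Counted from it, the same saddle point shows a barrier of 15.3 kcal/mol in electronic energy above the complex of the two partners at ωB97M-V/def2-TZVP//B3LYP-D3(BJ)/def2-SVP in the gas phase. How far apart do the two zeros lie at the level that supplied the geometries? There, counted from the complex of the two partners the barrier in electronic energy at B3LYP-D3(BJ)/def2-SVP in the gas phase is 4.3 kcal/mol higher than counted from the separated molecules. The depth of the complex is no sharp number here: in a double-zeta basis close partners borrow each other's basis functions, and that lowers both the complex and the transition state by a few kcal/mol against the separated molecules. What do other levels make of the same geometries? Set side by side, on the geometries optimised at B3LYP-D3(BJ)/def2-SVP, the saddle point's and those of the minima on both sides, the barrier in electronic energy above the separated molecules in the gas phase comes to 8.2 kcal/mol at B3LYP-D3(BJ)/def2-SVP, 12.6 kcal/mol at B3LYP/6-31G(d), 15.3 kcal/mol at M06-2X/def2-TZVP, 14.2 kcal/mol at ωB97X-D/def2-TZVP and 12.4 kcal/mol at ωB97M-V/def2-TZVP. Each of these can also be stated as a shift against the geometry's own level. In that form, going from B3LYP-D3(BJ)/def2-SVP to B3LYP/6-31G(d)//B3LYP-D3(BJ)/def2-SVP, in electronic energy in the gas phase, raises the barrier, counted from the separated molecules, by 4.4 kcal/mol. Likewise, going from B3LYP-D3(BJ)/def2-SVP to M06-2X/def2-TZVP//B3LYP-D3(BJ)/def2-SVP, in electronic energy in the gas phase, raises the barrier, counted from the separated molecules, by 7.1 kcal/mol. For the third comparison, going from B3LYP-D3(BJ)/def2-SVP to ωB97X-D/def2-TZVP//B3LYP-D3(BJ)/def2-SVP, in electronic energy in the gas phase, raises the barrier, counted from the separated molecules, by 5.9 kcal/mol. The medium is the remaining setting, and two solvents are each described by two continuum models. For the first solvent, going from the gas phase to a conductor-like polarizable continuum model of toluene at B3LYP-D3(BJ)/def2-SVP, in electronic energy, moves the barrier, counted from the separated molecules, by 0.8 kcal/mol, which counts as about the same. With the other model, going from the gas phase to the SMD (solvation model based on density) continuum model of toluene at B3LYP-D3(BJ)/def2-SVP, in electronic energy, raises the barrier, counted from the separated molecules, by 1.2 kcal/mol. For the second solvent, going from the gas phase to a conductor-like polarizable continuum model of acetonitrile at B3LYP-D3(BJ)/def2-SVP, in electronic energy, raises the barrier, counted from the separated molecules, by 1.5 kcal/mol. Finally, going from the gas phase to the SMD (solvation model based on density) continuum model of acetonitrile at B3LYP-D3(BJ)/def2-SVP, in electronic energy, raises the barrier, counted from the separated molecules, by 1.4 kcal/mol.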